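Read the drawing first: `COC(=O)c1ccc[c:2]([O:4]/[C:8](C)=[N:5]/C)c1>>COC(=O)c1ccc[c:2]([N:5](C)[C:8](C)=[O:4])c1` On the left, the ring carbon C2 carries the oxygen O4. O4 leads on to C8, which bears a methyl group and a double bond to N5, and N5 carries a methyl group of its own. The ester group stands on the same ring, meta to C2. On the right, C2 carries N5 instead, and C8 holds the methyl group, a double bond to O4 and a single bond to N5. So C2-N5 forms and C2-O4 breaks, while O4-C8 rises to a double bond and C8-N5 drops to a single bond.

As drawn, from left to right, this step is a Chapman rearrangement.

The forecaster reasoned that N5 should swing onto C2 as a nucleophile. It thought the lone pair on N5 would be free for that job. The forecaster argued that attack on an aromatic ring should be costly because it would interrupt the ring. Negative charge would have to spread over the ortho and para positions. The forecaster judged that the meta ester group could help only weakly. The forecaster reasoned that O4 should leave easily once N5 had bonded, because it would be part of a new amide carbonyl. The forecaster inferred one figure for the barrier from these costs. The forecaster assumed that attack would come first and expulsion second, so C2-N5 should change before C2-O4. The forecaster pictured a path in two stages, an addition-like part and then an elimination-like part. It concluded that the transition state would sit in the centre of the path.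

Now for the calculation. In all that comes next, barriers are counted from the minimum at the reactant end of the path; unless something else is named they are given in electronic energy, in the gas phase, at B3LYP-D3(BJ)/def2-SVP. Throughout, bond orders are Wiberg bond orders in the IAO basis and charges are IAO charges.

Watch C2, with N5 and O4 on it: at 25% of the stretch of the path in which the bonds change the electronic energy at B3LYP-D3(BJ)/def2-SVP in the gas phase is 33.1 kcal/mol above the minimum at the reactant end of the path, with C2-N5 at 1.99 Å (bond order 0.24), C2-O4 at 1.53 Å (0.81).

Where does the transition state lie? The transition state comes at 43% of the stretch of the path in which the bonds change. The blind forecast that the transition state would be central holds: judged by how far the bond changes have come, the transition state is central.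

The top of the climb is a barrier of 40.0 kcal/mol in electronic energy above the minimum at the reactant end of the path at B3LYP-D3(BJ)/def2-SVP in the gas phase. Beside it stands a barrier of 40.4 kcal/mol in electronic energy above the minimum at the reactant end of the path at ωB97M-V/def2-TZVP//B3LYP-D3(BJ)/def2-SVP in the gas phase. For the height itself, the blind forecast of 38.0 kcal/mol for the barrier in electronic energy above the minimum at the reactant end of the path at B3LYP-D3(BJ)/def2-SVP in the gas phase lies 2.0 kcal/mol under the calculated value and counts as a hit.

Do C2-N5 and C2-O4 change together or one after the other? C2-N5 reaches half of its change at 43% of the stretch of the path in which the bonds change, and C2-O4 reaches half of its change at 48% of that stretch. The blind forecast that C2-N5 would change before C2-O4 along the path stays open: the calculation does not settle it. As for the shape of the path, the forecast that the path would run in two stages does not hold: the path has a single stage.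

Look once more at N5 and O4 on C2: at 50% of the stretch of the path in which the bonds change the electronic energy at B3LYP-D3(BJ)/def2-SVP in the gas phase is 38.7 kcal/mol above the minimum at the reactant end of the path, with C2-N5 at 1.75 Å (bond order 0.63), C2-O4 at 1.76 Å (0.47). At 50% of that stretch the path is not yet at its end: the energy there lies 58.1 kcal/mol above the minimum at the product end of the path. The step comes out with a -19.4 kcal/mol reaction energy in electronic energy between the minima at the two ends of the path at B3LYP-D3(BJ)/def2-SVP in the gas phase.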